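`CO[C@@H:6]1[CH:2]=[C:3](CC#N)[C:7]1=O`

Take C7-C6, C2-C6, C3-C2 and C7-C3 in `CO[C@@H:6]1[CH:2]=[C:3](CC#N)[C:7]1=O>>CO/[CH:6]=[CH:2]/[C:3](CC#N)=[C:7]=O`: which of these bonds have to be made and which broken? As drawn, from left to right, this step is an electrocyclic ring opening of a cyclobutenone to a vinylketene. On the left you have a four-membered ring of carbon atoms, and on the right an open chain. C7-C6 breaks, and that cut is what opens the ring. What does that bond join? The carbonyl carbon C7 and the ring carbon C6, which bears the methoxy group. No pair of atoms that was apart on the left is joined on the right. What is new, then, lies between neighbours: C2-C6 rises to a double bond, and C7-C3 rises to a double bond. C3-C2 drops to a single bond. Look at C6 on both sides: on the left you read a stereocentre, and on the right an alkene carbon, with the double bond drawn trans, the methoxy oxygen and C3 on opposite sides. And C3? It carries a cyanomethyl group, as a ring atom on the left, and on the right it is one end of the ketene unit, with C7 at its centre. The oxygen on C7, a ketone oxygen on the left, is the other end of that unit on the right. Everything here is at B3LYP-D3(BJ)/def2-SVP in the gas phase, the geometries and harmonic frequencies too; the two reaction energies told here are taken between the reactant and the product, each at its lowest located minimum, as the product side's energy less the reactant side's; the class is one in which one molecule becomes another. This step has an electronic reaction energy of -5.3 kcal/mol; with zero-point energy it stands at -5.5 kcal/mol: a correction of -0.2 kcal/mol. Every vibration keeps some energy even at absolute zero, its zero-point energy; as many molecules leave as entered, and what changes is how stiff the vibrations are. Across all classes, over 14,077 computed steps in which one molecule becomes another (none larger than 26 non-hydrogen atoms), around a median of 0.0 kcal/mol, four in five of the corrections lie from -0.9 kcal/mol to +1.8 kcal/mol; for a step whose class is not counted, that gives: the electronic reaction energy as it stands, margin 1.8 kcal/mol. Narrowed to this class (919 counted steps) the median correction is -1.0 kcal/mol and four in five fall between -1.3 kcal/mol and -0.6 kcal/mol; the step told here stands over that range. The reaction energy with zero-point energy of a further step of this class is estimated by its electronic reaction energy less 1.0 kcal/mol, the margin being 0.4 kcal/mol, that range's farthest reach from its median; neither margin says how accurate a reaction energy is at this level: each measures the spread of the correction. Worked on this step, the rule by the count of molecules keeps -5.3 kcal/mol; computed: -5.5 kcal/mol; 0.2 kcal/mol apart, inside the count's margin of 1.8 kcal/mol. The class's rule yields -5.3 kcal/mol less 1.0 kcal/mol, that is -6.3 kcal/mol, and leaves 0.8 kcal/mol to the computed -5.5 kcal/mol: outside the class's margin of 0.4 kcal/mol; here the coarser rule comes nearer.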